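How high is the barrier for `[CH:4]#[N+:1][CH2-:3].CC(C)[C:7]1=[CH:8]CCC1>>CC(C)[C@@:7]12CCC[C@@H:8]1[CH:4]=[N:1][CH2:3]2`, and what does its transition state look like?

The forecaster reasoned straight from the drawing that the isopropyl group on C7 would delay the bond C3-C7, since that carbon would become quaternary in the product. To follow that thought, read the drawing with me.

The step drawn here, read from left to right, is a 1,3-dipolar cycloaddition of a nitrile ylide to an alkene.

Here partner A is `[CH:4]#[N+:1][CH2-:3]`, which bears N1, C3 and C4, and partner B is `CC(C)[C:7]1=[CH:8]CCC1`, which bears C7 and C8. In partner A, C4 carries one hydrogen and a triple bond to N1, N1 bears the positive formal charge, and C3 is the methylene end with the negative formal charge. In partner B, C7 and C8 share the double bond, C7 carries the isopropyl group and C8 carries one hydrogen. Two bonds form, C4-C8 and C3-C7, and C8-C7 drops to a single bond while N1-C4 drops to a double bond.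

Now back to the reasoning. The forecaster thought that C4 would be the more electrophilic end of the dipole and that it would attack the secondary carbon C8. It expected C4-C8 to be appreciably more advanced at the transition state, with C3-C7 considerably longer. The forecaster reasoned that the step should release a great deal of energy because two strong sigma bonds and a carbon-nitrogen double bond would replace a pi bond and a high-energy dipole. The forecaster concluded that the saddle point should therefore lie early. The forecaster argued that the isopropyl group and the lost freedom of motion in a tight cyclic transition state would raise the free-energy barrier above the electronic one.

Now we leave the drawing and open the calculation. Along the path the bonds change in one stage, and the saddle point has a single imaginary frequency of 413i cm-1.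

Take the forming bonds one at a time. The optimised structure has C4-C8 measuring 2.39 Å at the transition state. The forecast of 2.15 Å for C4-C8 is 0.24 Å shorter than the calculated value. The partner bond in the new ring shows C3-C7 measuring 2.51 Å. The forecast of 2.45 Å for C3-C7 is 0.06 Å shorter than the calculated value and counts as a hit. Set side by side, C3-C7 at the transition state, 2.51 Å, is longer than C4-C8, 2.39 Å. The finished ring has C4-C8 measuring 1.51 Å at the product end of the path and C3-C7 measuring 1.57 Å.

Lengths are one view of a bond, and bonding itself is another, so let us count that too. For this purpose the bond orders are of Wiberg's kind, in the IAO basis and the charges are IAO charges, at B3LYP-D3(BJ)/def2-SVP. The saddle point carries a bond order of 0.25 for C4-C8 at the transition state and a bond order of 0.23 for C3-C7. Two bonds already present in partners B and A show a bond order of 1.61 for C8-C7 and a bond order of 1.45 for N1-C3. C4-C8 has covered 25% of the way to its product bond order, and C3-C7 has covered 24% of the way to its product bond order. At the transition state, C4-C8 and C3-C7 are about equally far along. They are more nearly in step than the forecaster expected. On average the two forming bonds stand at 24% of their change in bond order at the transition state. The blind forecast that the transition state would be early holds: the saddle point is early.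

Frontier orbitals are the next thing to read. Partner B offers the HOMO of partner B at -6.3 eV at B3LYP-D3(BJ)/def2-SVP, and partner A offers the LUMO of partner A at -0.5 eV at B3LYP-D3(BJ)/def2-SVP. The gap from the HOMO of partner A to the LUMO of partner B at B3LYP-D3(BJ)/def2-SVP, 6.4 eV, is larger than the gap from the HOMO of partner B to the LUMO of partner A at B3LYP-D3(BJ)/def2-SVP, 5.8 eV. Now follow the electrons themselves: partner A has given up 0.06 e of charge at the transition state, and partner B has taken up 0.06 e of charge at the transition state.

Now we can talk about energy. Here the level is ωB97M-V/def2-TZVP//B3LYP-D3(BJ)/def2-SVP in the gas phase, energies are told in free energy (harmonic, 1 M) and a barrier is measured from the complex of the two partners, save where something else is named. Across the step as a whole, the calculation finds a reaction energy of -61.1 kcal/mol at ωB97M-V/def2-TZVP//B3LYP-D3(BJ)/def2-SVP in the gas phase, in free energy (harmonic, 1 M), between the minima at the two ends of the path. Each partner pays a price to reach the saddle point. The electronic distortion energy of partner A at B3LYP-D3(BJ)/def2-SVP in the gas phase, 11.8 kcal/mol, is larger than that of partner B, 7.7 kcal/mol. Against that price stands an electronic interaction energy of -11.5 kcal/mol between the two distorted partners at the transition state at B3LYP-D3(BJ)/def2-SVP in the gas phase. The 11.8 kcal/mol of electronic energy to distort partner A, the 7.7 kcal/mol of electronic energy to distort partner B and the electronic interaction energy of -11.5 kcal/mol between them add up to the barrier of 8.0 kcal/mol in electronic energy above the separated molecules at B3LYP-D3(BJ)/def2-SVP in the gas phase.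

One quantity remains, and it answers your question directly. The climb from the complex comes out as a 19.0 kcal/mol barrier at ωB97M-V/def2-TZVP//B3LYP-D3(BJ)/def2-SVP in the gas phase, in free energy (harmonic, 1 M), above the complex of the two partners. The blind forecast of 17.0 kcal/mol for the barrier in free energy (harmonic, 1 M) above the complex of the two partners at ωB97M-V/def2-TZVP//B3LYP-D3(BJ)/def2-SVP in the gas phase lies 2.0 kcal/mol under the calculated value and counts as a hit.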